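At the reactant end of the path the ring is still closed, and the whole change can be read from the drawn reaction: `CO[C:4]1=[N:8][C@H:2](OC(C)(C)C)[CH2:9]1>>CO[C:4](/[N:8]=[CH:2]/OC(C)(C)C)=[CH2:9]`. The reactant holds a ring of four atoms, three carbons and one nitrogen. Within that ring C4 carries the methoxy group and is doubly bonded to N8. N8 is singly bonded to C2, which carries the tert-butoxy group and one hydrogen. C9, a methylene carbon, is singly bonded to both C2 and C4. The right-hand side of the reaction has no ring. There C9 is a terminal methylene, C4 still carries the methoxy group, and N8 links C4 to C2, which still carries the tert-butoxy group.

Reading the two sides against each other gives the bookkeeping of the step. C9-C2 breaks. C9-C4 rises to a double bond. N8-C2 rises to a double bond. C4-N8 drops to a single bond. The step drawn here, read from left to right, is a four-electron ring opening of a 1-azetine.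

The two drawings fix the ends of the path; the energies and the course between those ends have to come from the calculation. The level is B3LYP-D3(BJ)/def2-SVP in the gas phase and the energies are given in electronic energy, unless something else is named; a barrier is counted from the minimum at the reactant end of the path. For the bonds, by bond order is meant the Wiberg bond order in the IAO basis, by charge the IAO charge.

On the computed path, the bond to watch is C9-C2: 26% into the stretch of the path in which the bonds change, the electronic energy at B3LYP-D3(BJ)/def2-SVP in the gas phase stands at 17.0 kcal/mol above the minimum at the reactant end of the path; C9-C2 is 1.94 Å long (bond order 0.72).

Where does the transition state lie? The transition state lies at 42% of the stretch of the path in which the bonds change. Judged by how far the bond changes have come, the transition state is central.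

How far has the breaking bond C9-C2 come around that point? C9-C2 is half changed at 43% of the stretch of the path in which the bonds change.

In how many stages do the bonds change? Along the path the bonds change in one stage.

How high does the saddle point stand? The calculation gives a barrier of 20.2 kcal/mol in electronic energy above the minimum at the reactant end of the path at B3LYP-D3(BJ)/def2-SVP in the gas phase. Beside it stands a barrier of 23.7 kcal/mol in electronic energy above the minimum at the reactant end of the path at ωB97M-V/def2-TZVP//B3LYP-D3(BJ)/def2-SVP in the gas phase.

Beyond the saddle point, the atoms to watch remain C2 and C9: 98% into the stretch of the path in which the bonds change, the electronic energy at B3LYP-D3(BJ)/def2-SVP in the gas phase stands at 3.5 kcal/mol above the minimum at the reactant end of the path; C9-C2 is 2.56 Å long (bond order 0.11). At 98% of that stretch the path is not yet at its end: the energy there lies 14.0 kcal/mol above the minimum at the product end of the path. The step as a whole comes with a -10.5 kcal/mol reaction energy in electronic energy between the minima at the two ends of the path at B3LYP-D3(BJ)/def2-SVP in the gas phase.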